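`[CH2:6]=[S+:5][O-:1].C[C:4](C)=[CH:8]C=O`

Look first at the alkene: C4 carries two methyl groups, and C8, the carbon bonded to it, carries a formyl group. The other partner has a bare methylene end at C6, a positively charged S5 in the middle and a negatively charged O1 at the other end. Here is the step as drawn: `[CH2:6]=[S+:5][O-:1].C[C:4](C)=[CH:8]C=O>>C[C:4]1(C)[O:1][S:5][CH2:6][C@H:8]1C=O`. The step drawn here, read from left to right, is a 1,3-dipolar cycloaddition of a sulfine (a thiocarbonyl oxide) to an alkene. C6 must bond to C8 and O1 to C4, so two bonds form and a ring of five atoms closes. Both C6-S5 and C8-C4 drop to a single bond.

What would you expect from these structures alone? The forecaster thought that the electron-withdrawing aldehyde would help the C6-C8 bond begin. It argued that the quaternary centre at C4 would raise the barrier, and that losing the dipole's delocalisation would raise it too. It reasoned that two new sigma bonds would replace two pi bonds, and that the charge separation would be quenched, so the step should run downhill. The forecaster expected the weak oxygen-sulfur linkage to temper that gain.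

So how high is the barrier? Let us fix our terms first: unless something else is named, an energy here is an electronic energy at ωB97M-V/def2-TZVP on geometries from B3LYP-D3(BJ)/def2-SVP in the gas phase, and a barrier is counted from the separated molecules. The calculation finds a barrier of 16.4 kcal/mol in electronic energy above the separated molecules at ωB97M-V/def2-TZVP//B3LYP-D3(BJ)/def2-SVP in the gas phase. The blind forecast of 21.0 kcal/mol for the barrier in electronic energy above the separated molecules at ωB97M-V/def2-TZVP//B3LYP-D3(BJ)/def2-SVP in the gas phase was 4.6 kcal/mol too high.

Now walk through the kinds of energy with me. Next in line is a barrier of 17.8 kcal/mol in electronic energy with zero-point energy above the separated molecules at ωB97M-V/def2-TZVP//B3LYP-D3(BJ)/def2-SVP in the gas phase. Enthalpy brings a barrier of 17.1 kcal/mol in enthalpy above the separated molecules at ωB97M-V/def2-TZVP//B3LYP-D3(BJ)/def2-SVP in the gas phase. Then you meet a barrier of 30.7 kcal/mol in free energy (harmonic, 1 atm) above the separated molecules at ωB97M-V/def2-TZVP//B3LYP-D3(BJ)/def2-SVP in the gas phase. The treatment of the low modes gives a barrier of 30.9 kcal/mol in free energy (low modes after Grimme, 1 atm) above the separated molecules at ωB97M-V/def2-TZVP//B3LYP-D3(BJ)/def2-SVP in the gas phase. What is a standard state? The standard state of a free energy is the reference concentration of every species, given either as a gas pressure or as a molarity. Change that reference and you read a barrier of 29.0 kcal/mol in free energy (low modes after Grimme, 1 M) above the separated molecules at ωB97M-V/def2-TZVP//B3LYP-D3(BJ)/def2-SVP in the gas phase.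

From where do you count, though? Move the zero and you meet a barrier of 23.0 kcal/mol in electronic energy above the complex of the two partners at ωB97M-V/def2-TZVP//B3LYP-D3(BJ)/def2-SVP in the gas phase. The free-energy counterpart is a barrier of 25.5 kcal/mol in free energy (low modes after Grimme, 1 atm) above the complex of the two partners at ωB97M-V/def2-TZVP//B3LYP-D3(BJ)/def2-SVP in the gas phase. Counted from the complex of the two partners the barrier in electronic energy at B3LYP-D3(BJ)/def2-SVP in the gas phase is 8.0 kcal/mol higher than counted from the separated molecules. Keep basis-set superposition in mind: with a double-zeta basis, partners that sit close use each other's basis functions, so the complex and the saddle point both come out a few kcal/mol too low relative to the separated molecules.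

Where does the step lead? You start with a -32.1 kcal/mol reaction energy in electronic energy between the minima at the two ends of the path at B3LYP-D3(BJ)/def2-SVP in the gas phase. Next comes a -27.9 kcal/mol reaction energy in electronic energy between the minima at the two ends of the path at ωB97M-V/def2-TZVP//B3LYP-D3(BJ)/def2-SVP in the gas phase. The calculation closes with a -35.5 kcal/mol reaction energy in electronic energy between the separate, relaxed molecules of the two sides at ωB97M-V/def2-TZVP//B3LYP-D3(BJ)/def2-SVP in the gas phase. The blind forecast of -18.0 kcal/mol for the reaction energy in electronic energy between the separate, relaxed molecules of the two sides at ωB97M-V/def2-TZVP//B3LYP-D3(BJ)/def2-SVP in the gas phase was 17.5 kcal/mol too high.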